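The bonds to be made and broken come straight off the reaction on the board: `C[N-:8][N+:3]#[C:6]C(F)(F)F.CC(=O)O[C:9]1=[CH:4]CCC1>>CC(=O)O[C@:9]12CCC[C@H:4]1[N:8](C)[N:3]=[C:6]2C(F)(F)F`. What has to be made? Two bonds form, C6-C9 and N8-C4. What has to give way? Nothing breaks outright: C9-C4 drops to a single bond, and C6-N3, triple as drawn on the left, drops to a double bond.

Now take the reactants one at a time. The first is a chain of three heavy atoms: N8 carries a methyl group and a formal negative charge, N3 carries a formal positive charge, and C6 carries a trifluoromethyl group. The second is a cyclopentene, a ring of five carbons with its double bond between C9 and C4. C9 carries an acetate group through oxygen, and C4 carries one hydrogen.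

Where do the new bonds land? You can see that they land on the two ends of the chain, N8 and C6, and on the two carbons of the ring double bond. N3, the middle atom, takes no new partner. The carbon bearing the trifluoromethyl group joins the carbon bearing the acetate group, and the methylated nitrogen joins the carbon bearing the hydrogen.

What do you have on the right? Two rings share C9-C4, and both C9 and C4 are stereocentres as drawn. C9 now has four neighbours: the acetate oxygen, C6, C4 and a ring methylene. The formal charges are gone, and N3 carries its double bond to C6. At the saddle point the reacting atoms C6, C9, C4, N8 and N3 form a ring of five atoms. How high is that saddle point?

Each number in a solvent rests on single points at the gas-phase geometries, in electronic energy at B3LYP-D3(BJ)/def2-SVP, and is set against the gas phase; the barrier is counted from the complex of the two partners; up to 0.5 kcal/mol counts as about the same. The calculation gives a barrier of 8.3 kcal/mol in the gas phase. The trifluoromethyl group stays on C6 in both drawn structures. The conductor-like model raises the barrier by 0.8 kcal/mol in acetonitrile and raises it by 0.4 kcal/mol in toluene: the second counts as about the same as in the gas phase. The acetate group stays on C9 on both sides of the reaction. SMD raises the barrier by 0.8 kcal/mol in acetonitrile and raises it by 0.4 kcal/mol in toluene: the second counts as about the same as in the gas phase. N8 keeps its methyl group on both sides as well. The conductor-like model and SMD lie within 0.5 kcal/mol of each other in the barrier, for each solvent. By charge is meant the IAO charge. The labelled atoms are N8, N3 and C6 of the three-atom chain and C9 and C4 of the ring double bond, and at them C6-C9 and N8-C4 form, C9-C4 drops to a single bond and C6-N3 drops to a double bond. Signs aside, the labelled atoms bear 0.21 e less charge at the transition state than at the reactant end of the path. Take 100 steps computed alike whose labelled atoms bear over 0.10 e less charge, signs aside, at the transition state: acetonitrile in the conductor-like model lowers the barrier in 31 of them, leaves it about the same in 37 and raises it in 32; this step is among the 32 with the higher barrier; in SMD acetonitrile raises this step's barrier.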